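The bonds to be made and broken are read off `c1ccc2c(c(-c3c(ccc(c3)NS(=O)(=O)c3ccc(OC[CH:7]=[CH2:2])[c:9]c3OC)O)c(cc2)O)c1>>c12[c:9](c(c(cc2)S(=O)(=O)Nc2ccc(c(-c3c4c(cccc4)ccc3O)c2)O)OC)[CH2:2][CH:7]CO1`. C2-C9 forms, and no bond is drawn as breaking. C2-C7, the double bond of the allyl group in the reactant, becomes single in the product. The change drawn is an attack of an aryl radical on an allyl group that closes a six-membered ring. C2 is the terminal methylene carbon of the allyl group, and its neighbour C7 carries the methylene group bonded to the ether oxygen. C9 is the ring carbon drawn as the radical centre in the reactant. It is flanked by the ring carbon bearing the methoxy group and the ring carbon bearing the ether oxygen. In the product, C9 carries C2, and C7 is drawn as the radical centre. The sulfonamide group and the aryl rings beyond it take part in no drawn bond change. Two questions about the geometry arise. How far apart are C2 and C9 in the transition state, and how long is C2-C7 there? The optimised structure has C2-C9 measuring 2.30 Å in the transition structure and C2-C7 at 1.35 Å at the saddle. The allyl double bond appears with C2-C7 at 1.32 Å at the path's reactant end. The new ring carries C2-C7 of length 1.48 Å at the end of the path and C2-C9 at 1.52 Å at the end of the path. The energies come next: barriers start from the reactant-side minimum, as gas-phase free energy (1 atm, 298 K, low modes treated after Grimme). The coordinates and energies come from OrbMol v2 (a neural network potential). How high is the barrier to closing the ring? The aryl radical has to surmount a 9.0 kcal/mol barrier. And where does the step finish? The calculation assigns it a -31.7 kcal/mol reaction energy, between the path's two minima. One starting conformer stands behind the barrier. The potential was built to copy ωB97M-V in def2-TZVPD.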